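What does the step `C[C:2](=[O:7])/[CH:8]=[C:3](/C1CC1)[CH3:5]>>C/[C:2]([OH:7])=[CH:8]/[C:3](C1CC1)=[CH2:5]` change, and how high is its barrier? H5-O7 has to be made and H5-C5 has to be broken. As drawn, from left to right, this step is a [1,5] sigmatropic shift of hydrogen from a methyl group, cis to the carbonyl group, to the oxygen of an enone or enal, giving a dienol. The reactant `C[C:2](=[O:7])/[CH:8]=[C:3](\[CH3:5])C1CC1` is an open-chain enone: the carbonyl carbon C2 carries O7 and a methyl group and is joined to C8, which bears one hydrogen. C8 is double-bonded to C3, and C3 bears a cyclopropyl group and the methyl carbon C5, which holds H5. In the same step C2-O7 drops to a single bond, C8-C2 rises to a double bond, C3-C8 drops to a single bond and C5-C3 rises to a double bond. The product `[CH2:5]=[C:3](/[CH:8]=[C:2](/C)[OH:7])C1CC1` is new in its hydroxyl group, O7 bearing the former H5, and in its methylene end at C5. Counted from the reactant at its lowest located minimum: electronic energies, gas phase, geometries from B3LYP-D3(BJ)/def2-SVP throughout. This step's barrier is 29.4 kcal/mol at M06-2X/def2-TZVP and 29.7 kcal/mol at ωB97M-V/def2-TZVP: it moves by +0.3 kcal/mol. In its class the 225 steps computed alike have a median move of +0.5 kcal/mol; between +0.2 kcal/mol and +0.8 kcal/mol fall eight of ten moves: this step lies inside that span. For a next step computed alike, put the ωB97M-V/def2-TZVP barrier at the M06-2X/def2-TZVP barrier plus the class's median, allowance 0.3 kcal/mol: in eight of ten cases or more a counted step stayed within the allowance. For this step the sum of 29.4 kcal/mol and the median is 29.9 kcal/mol; the barrier at ωB97M-V/def2-TZVP is 29.7 kcal/mol, 0.2 kcal/mol away, within the allowance; without the median the distance is 0.3 kcal/mol. This step is one of the 225 steps counted.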